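Two bonds have to be made in `C/[N+:5]([CH2-:1])=[CH:4]/C#N.CN(C)C(=O)[CH:7]=[CH2:8]>>CN(C)C(=O)[C@@H:7]1[CH2:1][N:5](C)[C@H:4](C#N)[CH2:8]1`: C4-C8 and C1-C7. None has to be broken outright, though C8-C7 and C4-N5 drop to single bonds.

What does each partner bring to these bonds? One partner reacts through a chain of three atoms, C1, N5 and C4. C1 is a methylene end with a formal negative charge. N5 carries a formal positive charge and a methyl group. C4 is joined to N5 by a double bond and bears one hydrogen and the cyano group. The other partner is an alkene: C7 bears one hydrogen and the dimethylamide group, and C8 is a plain methylene end.

Which end meets which? As drawn, C4, the carbon with the cyano group, bonds to C8, the methylene end of the alkene. C1, the methylene end of the chain, bonds to C7, the carbon with the dimethylamide group.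

What stands at the end of the step? The product is a saturated ring of five atoms with one nitrogen in it. Going round this ring, the order is N5, C1, C7, C8, C4, so C8 stands between the two carbons that bear the substituents. Both formal charges are gone in the product. No hydrogen moves: C1 and C8 remain methylene carbons, and C4 and C7 keep one hydrogen each. The cyano group and the dimethylamide group stay on their carbons, unchanged as drawn, and N5 keeps its methyl group. C4 and C7 are stereocentres in the product as drawn.

What shape does the crossing take? The transition state of this step is exo, with the amide carbonyl group s-cis to the reacting C8-C7 double bond.

How high is the barrier for this step?

No structure was relaxed in a solvent: each number there rests on single points at the gas-phase geometries and is set against the gas phase; energies are electronic, at B3LYP-D3(BJ)/def2-SVP, the barrier counted from the complex of the two partners; 0.5 kcal/mol or less counts as about the same.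

The calculation finds a barrier of 2.9 kcal/mol in the gas phase.

In the conductor-like model acetonitrile raises the barrier by 0.5 kcal/mol and toluene raises it by 0.3 kcal/mol: both count as about the same as in the gas phase.

In SMD acetonitrile raises the barrier by 0.9 kcal/mol and toluene raises it by 0.6 kcal/mol.

For each solvent the two continuum models, the conductor-like one and SMD, give barriers within 0.5 kcal/mol of each other.

Charges are IAO charges.

The labelled atoms are C1, N5 and C4 of the three-atom chain and C7 and C8 of the alkene; C4-C8 and C1-C7 form there, and C8-C7 and C4-N5 drop to single bonds.

Signs aside, the labelled atoms bear 0.11 e less charge at the transition state than at the reactant end of the path.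

Of every 100 steps computed alike whose labelled atoms bear over 0.10 e less charge, signs aside, at the transition state, acetonitrile in the conductor-like model lowers the barrier in 31, leaves it about the same in 36 and raises it in 33: this step is one of the 36 with about the same barrier; in SMD acetonitrile raises this step's barrier.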